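Start with what the forecaster could see, and what it could not. It had the drawing of the step and the list of bonds that change, and it had no number from the calculation: no energy, no length, no charge. You have the same drawing in front of you: `C[C:4]1=[C:10](OC(F)(F)F)[C:3](=[O:1])[C:6](=[O:8])[O:9]1>>C[C:4]([C:10](OC(F)(F)F)=[C:3]=[O:1])=[O:9].[C-:6]#[O+:8]`. The step drawn here, read from left to right, is a loss of carbon monoxide from a furan-2,3-dione to an alpha-oxoketene.

What do you read off the structures? The ring of `C[C:4]1=[C:10](OC(F)(F)F)[C:3](=[O:1])[C:6](=[O:8])[O:9]1` has five atoms. Walk round it: C4 carries a methyl group and is double-bonded to C10, and C10 carries the trifluoromethoxy group. Next come C3 and C6, two carbonyl carbons side by side, with O1 on C3 and O8 on C6. O9 then closes the ring, joining C6 back to C4.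

Which bonds must go? There are two, O9-C6 and C6-C3, and both end at C6. Cut them and C6 leaves with O8 as `[C-]#[O+]`, while the open chain `C[C:4](=[O:9])[C:10](=[C:3]=[O:1])OC(F)(F)F` stays behind. In that chain O9-C4 rises to a double bond, C10-C4 drops to a single bond and C3-C10 rises to a double bond, and C3 is now the central carbon of the ketene.

How would you reason from there with no computer at hand? The forecaster reasoned that C6-C3 would be weak because it joins two carbonyl carbons. It expected the trifluoromethoxy group on C10 to assist that cleavage by tolerating the developing ketene at C3. The forecaster argued that O9-C6 would stay intact longer because an ester-type bond should carry partial double-bond character from the oxygen lone pair. The forecaster pictured the carbon-carbon bond at C6 strongly stretched at the transition state and the carbon-oxygen bond stretched only moderately. The forecaster assumed that two bonds would be partly broken at that point with little new bonding formed. It expected the leaving fragment to acquire its triple-bond character there as well, and it judged the height of the barrier from that cost. The forecaster concluded that the transition state would be central, a ring half broken with partial ketene character.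

Now the calculation. What follows is electronic energy at ωB97M-V/def2-TZVP on geometries from B3LYP-D3(BJ)/def2-SVP in the gas phase wherever nothing else is named, with each barrier counted from the minimum at the reactant end of the path.

How high is the climb? The calculation gives a 29.4 kcal/mol barrier in electronic energy above the minimum at the reactant end of the path at ωB97M-V/def2-TZVP//B3LYP-D3(BJ)/def2-SVP in the gas phase. The blind forecast of 32.0 kcal/mol for the barrier in electronic energy above the minimum at the reactant end of the path at ωB97M-V/def2-TZVP//B3LYP-D3(BJ)/def2-SVP in the gas phase was 2.6 kcal/mol too high. The whole step carries a 17.0 kcal/mol reaction energy in electronic energy between the minima at the two ends of the path at ωB97M-V/def2-TZVP//B3LYP-D3(BJ)/def2-SVP in the gas phase.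

Turn to the geometry, and take the ring bond to O9. The calculation has an O9-C6 distance of 1.40 Å at the reactant end of the path and an O9-C6 distance of 2.20 Å at the transition state. The forecast of 1.75 Å for O9-C6 was 0.45 Å too short.

And the bond between the two carbonyl carbons? The optimised structure has a C6-C3 distance of 1.56 Å at the reactant end of the path and a C6-C3 distance of 2.19 Å at the transition state. The forecast of 2.10 Å for C6-C3 was 0.09 Å too short, which counts as a hit.

For the way the ring comes apart you need two further measures: bond orders are Wiberg bond orders in the IAO basis and charges are IAO charges, at B3LYP-D3(BJ)/def2-SVP. Follow the path itself: the path runs in two stages through a single transition state, with no minimum between them. Along the path O9-C6 changes before C6-C3.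

What do the two ring bonds at C6 look like at the saddle point? They carry a bond order of 0.18 for O9-C6 at the transition state and a bond order of 0.27 for C6-C3. Look round the rest of the chain and you find a bond order of 1.67 for O9-C4, a bond order of 1.43 for C3-C10 and a bond order of 1.12 for C10-C4. The departing fragment shows a bond order of 2.44 for C6-O8.

How far have the breaking bonds come? O9-C6 stands at 83% of its change in bond order, and C6-C3 stands at 69% of its change in bond order. The forecaster's guess that O9-C6 would stay intact longer than C6-C3 does not hold. The two breaking bonds have made 76% of their change in bond order on average. The blind forecast that the transition state would be central does not hold: the saddle point is late.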